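Which bonds are new on the product side of the step `C[C:6](C)=[O+:1][O-:8].N#Cc1ccc(C[SH:4])cc1>>C[C:6](C)([O:1][OH:8])[S:4]Cc1ccc(C#N)cc1`, which bonds are gone, and what stands at the reacting atoms?

On the left, in the molecule `C[C:6](C)=[O+:1][O-:8]`, C6 carries two methyl groups and a double bond to O1. O1 bears the formal positive charge and is joined to the terminal oxygen O8, which bears the formal negative charge. In the partner, `N#Cc1ccc(C[SH:4])cc1`, S4 carries H4 and a methylene group. That methylene group stands on a benzene ring, and the opposite ring position holds a cyano group. The step drawn here, read from left to right, is an addition of the S-H bond of a single thiol molecule across a carbonyl oxide, computed in the gas phase.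

The right side is one molecule, `C[C:6](C)([O:1][OH:8])[S:4]Cc1ccc(C#N)cc1`, and two bonds are new in it. C6-S4 forms between the carbon end of the carbonyl oxide and the thiol sulfur. O8-H4 forms at the oxygen end of the same three-atom chain, and a hydroperoxy group results. S4-H4 breaks, as H4 passes from S4 to O8. C6-O1 drops to a single bond. The product is drawn with formal charges on neither O1 nor O8. C6 carries four single bonds on the right: two to the methyl carbons, one to O1 and one to S4. S4 has two carbon neighbours there, C6 and the methylene carbon, and the molecule is a sulfide at that atom. O1 links C6 to O8, and O8 ends the chain with the former H4.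

Each reaction energy is taken between the separate, relaxed molecules of the two sides; the comparison is of electronic energies in the gas phase; the geometries come from B3LYP-D3(BJ)/def2-SVP and stay the same at both levels. This step's reaction energy is -34.2 kcal/mol at B3LYP/def2-SVP and -42.0 kcal/mol at B3LYP-D3(BJ)/def2-SVP; that is a shift of -7.8 kcal/mol. In this class, with 92 steps counted, the same change of level shifts the reaction energy by -8.5 kcal/mol in the median, by -9.9 kcal/mol to -7.4 kcal/mol in eight of ten; among those counted, this step lies inside that span. As to a further step of the class, the reaction energy at B3LYP-D3(BJ)/def2-SVP is estimated as the one at B3LYP/def2-SVP less 8.5 kcal/mol, give or take 1.4 kcal/mol (how far that span reaches from its median); the margin is on the shift between the two levels alone, not on how accurate either level is. On this step: -34.2 kcal/mol less 8.5 kcal/mol gives -42.7 kcal/mol; the calculation at B3LYP-D3(BJ)/def2-SVP has -42.0 kcal/mol, 0.7 kcal/mol away, inside the margin; taken over unchanged, the value at B3LYP/def2-SVP would lie 7.8 kcal/mol from the one at B3LYP-D3(BJ)/def2-SVP.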